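Start at the reactant end of the path, where no bond has begun to change and there are still two separate molecules, `C/N=[N+](\C)[N-]C(=O)C(F)(F)F` and `C=COC(C)=O`. With labels on the reacting atoms, the whole step is drawn as `C/[N:8]=[N+:5](\C)[N-:6]C(=O)C(F)(F)F.CC(=O)O[CH:9]=[CH2:3]>>CC(=O)O[C@H:9]1[N:8](C)[N:5](C)[N:6](C(=O)C(F)(F)F)[CH2:3]1`. As drawn, from left to right, this step is a 1,3-dipolar cycloaddition of an azimine to an alkene.

Take the azimine as drawn. It is an open chain of three nitrogens, N8, N5 and N6. N8 carries a methyl group and is double-bonded to N5. The central nitrogen, N5, carries the formal positive charge and a methyl group of its own. N6, at the other end of the chain, carries the formal negative charge and a trifluoroacetyl group, attached through its carbonyl carbon, with the trifluoromethyl group on the far side of that carbonyl.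

The alkene is vinyl acetate. C9 is the carbon that carries the acetate oxygen and one hydrogen, and the carbonyl of the ester stands next to that oxygen. C3 is the plain methylene end of the double bond, with two hydrogens and no other group.

Now read across the arrow. Two new bonds form between the molecules: N8-C9 joins the methyl-bearing end of the nitrogen chain to the acetate-bearing carbon, and N6-C3 joins the acylated end of the chain to the methylene carbon. No bond breaks outright. N8-N5 drops to a single bond, and C9-C3 drops to a single bond. N5-N6 is drawn as a single bond on both sides of the arrow.

The product is a saturated ring that runs through C9, N8, N5, N6 and C3, and its drawing has no formal charges left. Each group stays where it started: the acetate oxygen on C9, a methyl group on N8, a methyl group on N5, the trifluoroacetyl group on N6. C3 is now a ring methylene between N6 and C9, and C9 is a stereocentre.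

Between these two ends lies the saddle point, where the reacting atoms form a ring of five atoms in the exo arrangement.

At B3LYP-D3(BJ)/def2-SVP in the gas phase: electronic energies, counted from the complex of the two partners; a bond's progress is the share made of its change in Wiberg bond order between the path's two ends. The barrier comes to 13.4 kcal/mol, the reaction energy to -31.8 kcal/mol. The saddle point has N8-C9 at 2.10 Å (bond order 0.40) and N6-C3 at 2.07 Å (bond order 0.39). The 45 steps of its class, computed alike, have a median of 39% for how far the two forming bonds have come at the saddle point, and eight of ten lie between 35% and 41%; here it is 40% on the mean: this step lies at the upper edge of that span, within a point of its end. Up to a reaction energy of -26.9 kcal/mol, their median, these steps make up the more downhill half, with saddle points at a median of 38%; the other half at 40%: in this class the bonds have come less far at the saddle points of the more downhill steps; this step is of the more downhill half. Taken class by class, 87 classes computed alike: the classes' saddle points lie at a median of 27% in the third with the most downhill median reaction energies (-107.9 kcal/mol to -31.5 kcal/mol), 39% in the middle third, 51% in the third at the uphill end (-9.5 kcal/mol to +39.7 kcal/mol); this step's class, at -26.9 kcal/mol, belongs to the middle third; for related steps textbooks know this direction, the more downhill the earlier the saddle point, as the Hammond postulate. Within 4 points of the median of this step's class: there lie eight of ten or more of its steps, and so much a next step of the class has to allow for; less far the more downhill that next step is.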